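`[H]/N=[C:8](/C)[CH2:4]/[C:9](O)=[CH:2]\C>>[H]/N=[C:8](/C)[C@H:2](C)[C:9](O)=[CH2:4]`

Of the carbon atoms in the enol part and the imine part, is it the methylene carbon between the two groups whose charge changes most on the way to the transition state?

The reactant `[H]/N=[C:8](/C)[CH2:4]/[C:9](O)=[CH:2]\C` is an imine with a methyl group, joined through a methylene group to an enol that ends in a methyl-bearing alkene carbon. The product `[H]/N=[C:8](/C)[C@H:2](C)[C:9](O)=[CH2:4]` has the imine carbon on that alkene carbon, and the enol ends in a methylene group. C8-C2 forms and C4-C8 breaks.

In e, and in the order reactant end of the path, transition state, product end, the labelled atoms bear these IAO charges, at B3LYP-D3(BJ)/def2-SVP: C8 0.18, 0.26, 0.20; C4 -0.30, -0.46, -0.41; C9 0.19, 0.27, 0.22; C2 -0.20, -0.25, -0.13.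

C4 is the methylene carbon of the reactant, bonded to the imine carbon on one side and to the hydroxyl-bearing carbon on the other; among the labelled atoms C4 has become more negative by 0.16 e on the way to the transition state, more than any other.

Taken together, the labelled atoms bear more charge, whatever its sign, at the transition state than at either end of the path.

Once more in the order reactant end of the path, transition state, product end, the bonds that change have these Wiberg orders (IAO basis, at B3LYP-D3(BJ)/def2-SVP): C8-C2 0.02, 0.28, 0.96; C4-C8 0.97, 0.32, 0.02; C4-C9 1.01, 1.22, 1.83; C9-C2 1.79, 1.26, 0.99.

C8 is the imine carbon, which bears a methyl group and the nitrogen atom, and C2 is the alkene carbon with the methyl group at the end of the enol. In the calculation, at the transition state C4-C8, which breaks, has gone through 69% of its change in bond order, the most among the bonds that form or break, and C8-C2, which forms, through 28%, the least.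

Over the bonds that form or break (C8-C2 and C4-C8), and not over those that only change their order, the synchronicity at the transition state comes to 0.58; at 1 all of them would have gone through the same share of their change in bond order.

Reactant end of the path, transition state, product end: in that order, the sum of the Wiberg orders of the changing bonds that end at one atom: C4 (C4-C8 and C4-C9): 1.98, 1.54, 1.85, the transition state's the lowest of the three.

The imine carbon C8 and the three enol carbons C4, C9 and C2 make up the ring of four atoms at the transition state. For the passage of the imine group from one end of the enol to the other through this ring, the calculation finds a 76.2 kcal/mol barrier in electronic energy above the minimum at the reactant end of the path at ωB97M-V/def2-TZVP//B3LYP-D3(BJ)/def2-SVP in the gas phase.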